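What the forecaster could see in this case were the structures, the bonds that change, the level and the medium; what it could not see was any number of the calculation. The step as drawn is `CO[C:4]1=[CH:8][C@H:5](C)[C:2](=O)[O:3][CH2:7]1>>CO[C:4](/[CH:8]=[CH:5]\C)=[CH2:7].O=[C:2]=[O:3]`. The step drawn here, read from left to right, is a retro-hetero-Diels-Alder loss of carbon dioxide from a 3,6-dihydro-2-pyranone to a diene.

The reactant is a six-membered ring. Its atoms run from C4 through C8, C5, C2 and O3 to C7, and C7 is joined to C4. C4 bears a methoxy group and the double bond to C8, C5 bears a methyl group, C7 is a methylene carbon, and C2 is a carbonyl carbon with its oxygen outside the ring. Two bonds break, C5-C2 and C7-O3, and this releases C2 and O3 with the carbonyl oxygen as carbon dioxide. C5-C8 rises to a double bond, C4-C7 rises to a double bond and C8-C4 drops to a single bond. O3-C2 rises to a double bond in the departing molecule. The four carbons C7, C4, C8 and C5 remain as the chain of the diene.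

From these structures the forecaster judged the loss of carbon dioxide to be demanding because the ring ester bond should be strong. It reasoned that the methoxy group on C4 would act as a donor on the forming diene and lower the barrier somewhat. It expected the methyl group on C5 to stabilize radical-like or allylic character at that carbon. The forecaster inferred a figure for the barrier in free energy from these considerations.

The forecaster argued that the two breaking bonds should be unequally advanced. It thought C5-C2 the weaker bond, and it reasoned that the cleavage of this bond would bring allylic stabilization next to C4 and C8. The forecaster concluded that C5-C2 would be stretched further. C7-O3 was thought to lag behind because its oxygen would gain lone-pair conjugation with the forming carbon dioxide. The forecaster guessed one length for each of the two bonds. The forecaster pictured both bonds as partly broken and the diene as partly formed, and it expected a transition state roughly midway between reactant and products.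

The energies come next. The level is ωB97M-V/def2-TZVP//B3LYP-D3(BJ)/def2-SVP in the gas phase and the energies are given in free energy (low modes after Grimme, 1 M), unless something else is named; a barrier is counted from the reactant at its lowest located minimum. The calculation arrives at a barrier of 53.0 kcal/mol in free energy (low modes after Grimme, 1 M) above the reactant at its lowest located minimum at ωB97M-V/def2-TZVP//B3LYP-D3(BJ)/def2-SVP in the gas phase. The blind forecast of 37.0 kcal/mol for the barrier in free energy (low modes after Grimme, 1 M) above the reactant at its lowest located minimum at ωB97M-V/def2-TZVP//B3LYP-D3(BJ)/def2-SVP in the gas phase was 16.0 kcal/mol too low. The step as a whole carries a reaction energy of -11.8 kcal/mol in free energy (low modes after Grimme, 1 M) between the separate, relaxed molecules of the two sides at ωB97M-V/def2-TZVP//B3LYP-D3(BJ)/def2-SVP in the gas phase.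

Now the geometry of the ring. The computed structures have C5-C2 at 1.53 Å at the reactant end of the path and C5-C2 at 1.75 Å at the transition state. The forecast of 2.25 Å for C5-C2 was 0.50 Å too long. For the carbon-oxygen bond they have C7-O3 at 1.42 Å at the reactant end of the path and C7-O3 at 2.17 Å at the transition state. The forecast of 1.98 Å for C7-O3 was 0.19 Å too short.

How far has each bond come? Bond orders are Wiberg bond orders in the IAO basis and charges are IAO charges, at B3LYP-D3(BJ)/def2-SVP. For the two bonds that break, the calculation has a bond order of 0.64 for C5-C2 at the transition state and a bond order of 0.31 for C7-O3. Within the carbon chain stand a bond order of 1.24 for C5-C8, a bond order of 1.39 for C4-C7 and a bond order of 1.39 for C8-C4. The departing unit carries a bond order of 1.49 for O3-C2. For the oxygen of the ring, the charges are -0.33 e on O3 at the reactant end of the path and -0.43 e on O3 at the transition state. For the methylene carbon, they are -0.07 e on C7 at the reactant end of the path and -0.16 e on C7 at the transition state. Along the path the bonds change in one stage. At the transition state, C7-O3 is further along than C5-C2. C5-C2 stands at 32% of its change in bond order at the transition state, and C7-O3 stands at 68% of its change in bond order. The forecast that C5-C2 would be stretched further and C7-O3 would lag behind does not hold. On average the two breaking bonds stand at 50% of their change in bond order. The blind forecast that the transition state would be central holds: the saddle point is central.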